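The forecaster's first thought on seeing `CO[C@@H:4]1[CH:9]=[C:6](CC#N)[C:3]1=O>>CO/[CH:4]=[CH:9]/[C:6](CC#N)=[C:3]=O` was that the four-membered ring would open. The forecaster reasoned that it would give way between the carbonyl carbon C3 and the carbon C4 that bears the methoxy group.

Read off the drawing, C3-C4 breaks, C9-C4 rises to a double bond, C3-C6 rises to a double bond and C6-C9 drops to a single bond. No bond forms: the other three changes are changes of order among atoms already linked. C3 ends as the central carbon of a ketene, and C6 keeps the cyanomethyl group. As drawn, from left to right, this step is an electrocyclic ring opening of a cyclobutenone to a vinylketene.

What should the two substituents do to the barrier? The forecaster reasoned that the methoxy group on C4 would swing outward as the ring opens. Its oxygen lone pair should then push electrons into the breaking C3-C4 bond, and that push should lower the barrier below that of a ring with no such group. The forecaster judged the cyanomethyl group on C6 to be remote from the breaking bond, and it expected only a small effect from that group. The forecaster inferred a figure for the barrier from these two effects.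

Where on the path should the transition state lie? The forecaster expected a reaction close to thermoneutral or slightly downhill. A transition state roughly midway should go with such an overall energy. C3-C4 should then be stretched well past a bond and still short of separation, and the forecaster guessed a figure for that length too.

What kind of path does the calculation find? The path runs in one stage. Its saddle point carries a single imaginary frequency of 611i cm-1.

How high is the climb, and where does the step end? Energies are given in enthalpy at ωB97M-V/def2-TZVP//B3LYP-D3(BJ)/def2-SVP in the gas phase, unless something else is named, and a barrier is counted from the minimum at the reactant end of the path. For the whole step the calculation finds a reaction energy of -1.3 kcal/mol in enthalpy between the minima at the two ends of the path at ωB97M-V/def2-TZVP//B3LYP-D3(BJ)/def2-SVP in the gas phase. The climb to the saddle point is a barrier in enthalpy above the minimum at the reactant end of the path at ωB97M-V/def2-TZVP//B3LYP-D3(BJ)/def2-SVP in the gas phase that comes to 25.5 kcal/mol. The blind forecast of 25.0 kcal/mol for the barrier in enthalpy above the minimum at the reactant end of the path at ωB97M-V/def2-TZVP//B3LYP-D3(BJ)/def2-SVP in the gas phase lies 0.5 kcal/mol under the calculated value and counts as a hit.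

What length does the bond between C3 and C4 reach at that saddle point? The optimised structures have C3-C4 measuring 1.58 Å at the reactant end of the path and C3-C4 measuring 2.07 Å at the transition state. The forecast of 2.10 Å for C3-C4 is 0.03 Å longer than the calculated value and counts as a hit.

What do the two carbons of that bond carry in charge? By bond order is meant the Wiberg bond order in the IAO basis, by charge the IAO charge, at B3LYP-D3(BJ)/def2-SVP. The computed values are C3 with a charge of 0.34 e at the reactant end of the path and C3 with a charge of 0.34 e at the transition state. Its partner has C4 with a charge of 0.04 e at the reactant end of the path and C4 with a charge of 0.01 e at the transition state.

And how far have all four bonds come in their bond orders? The saddle point shows a C3-C4 bond order of 0.42. Beside it stand a C3-C6 bond order of 1.30 and a C9-C4 bond order of 1.28. The fourth bond has a C6-C9 bond order of 1.42. C3-C4 stands at 55% of its change in bond order. The blind forecast that the transition state would be central holds: this is a central transition state.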